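Let us put the reaction on the board: `C/[CH:6]=[CH:4]/C.Fc1c(F)c(F)c([C:7](=[O:5])[O:2][OH:3])c(F)c1F>>C[C@@H:6]1[C@@H:4](C)[O:3]1.Fc1c(F)c(F)c([C:7]([OH:5])=[O:2])c(F)c1F`. On the left stands `C/[CH:6]=[CH:4]/C`, with one methyl group on each of the two alkene carbons, C4 and C6. Beside it stands the acid `[O:5]=[C:7]([O:2][OH:3])c1c(F)c(F)c(F)c(F)c1F`, in which C7 carries the carbonyl oxygen O5, the peroxide oxygen O2 and the ring; O2 is bonded to O3, and O3 bears H3. Reading across, we see three bonds form, C6-O3, C4-O3 and H3-O5, and two break, O3-H3 and O3-O2.

Now the one change. The acid of the other member is `[O:5]=[C:7]([O:2][OH:3])c1cc(F)cc(F)c1`: the alkene stays, and the group on C7 goes from pentafluorophenyl to 3,5-difluorophenyl. The pentafluorophenyl ring has fluorine on all five free ring positions; the 3,5-difluorophenyl ring has two fluorines, both meta to the carbon bearing C7. The change sits on C7, a neighbour of O2 and O5, which lose O3 and gain H3 respectively.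

From these structures one would expect the alkene to give electron density to the peroxide bond. The forecaster reasoned that five fluorines would pull density out of the carbonyl and peroxide system harder than two. It thought this would make the acid a better acceptor and would help carry the charge that would build on O2 and O5. The forecaster expected the pentafluorophenyl acid to have the lower barrier. It also guessed a size for the gap.

First a convention: unless the sentence names something else, read every energy as electronic energy at ωB97M-V/def2-TZVP on geometries from B3LYP-D3(BJ)/def2-SVP in the gas phase and every barrier as measured from the separated molecules. The blind forecast that the pentafluorophenyl member would have the lower barrier holds: the barrier in electronic energy above the separated molecules at ωB97M-V/def2-TZVP//B3LYP-D3(BJ)/def2-SVP in the gas phase for the pentafluorophenyl member, 17.0 kcal/mol, is lower than that for the 3,5-difluorophenyl member, 18.5 kcal/mol. As for the size: the blind forecast of 2.0 kcal/mol for the gap by which the pentafluorophenyl member would lie below the other, both barriers taken in electronic energy above the separated molecules at ωB97M-V/def2-TZVP//B3LYP-D3(BJ)/def2-SVP in the gas phase, came out 0.5 kcal/mol too large, which counts as a hit. In the calculation, the barrier in electronic energy above the separated molecules at ωB97M-V/def2-TZVP//B3LYP-D3(BJ)/def2-SVP in the gas phase of the pentafluorophenyl member lies 1.5 kcal/mol below that of the 3,5-difluorophenyl member.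

For progress along each bond we need one definition: by bond order is meant the Wiberg bond order in the IAO basis, at B3LYP-D3(BJ)/def2-SVP. Now we stand at the saddle point of each member and take the bonds in turn. We start at O5, the carbonyl oxygen on C7, where H3-O5 is the new bond. H3-O5 at the transition state of the 3,5-difluorophenyl member, 1.66 Å, is shorter than that bond at the transition state of the pentafluorophenyl member, 1.70 Å. Writing out the whole saddle point, we find C6-O3 at 2.13 Å and C4-O3 at 2.15 Å and H3-O5 at 1.70 Å and O3-H3 at 1.00 Å and O3-O2 at 1.80 Å at the transition state of the pentafluorophenyl member. Beside it stands C6-O3 at 2.12 Å and C4-O3 at 2.13 Å and H3-O5 at 1.66 Å and O3-H3 at 1.00 Å and O3-O2 at 1.81 Å at the transition state of the 3,5-difluorophenyl member. Line by line, the two members are about the same in the C6-O3 distance, the C4-O3 distance, the O3-H3 distance, the O3-O2 distance, the share of its change in bond order that C6-O3 has made, the share of its change in bond order that C4-O3 has made, the share of its change in bond order that H3-O5 has made, the share of its change in bond order that O3-H3 has made and the share of its change in bond order that O3-O2 has made, all at the transition state.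

Within each member, we ask how the bonds stand against one another. At the transition state of the pentafluorophenyl member, C6-O3 and C4-O3 are about equally far along, and at the transition state of the pentafluorophenyl member, O3-O2 is further along than H3-O5. Turning to the 3,5-difluorophenyl member, C6-O3 and C4-O3 are about equally far along at the transition state of the 3,5-difluorophenyl member, and at the transition state of the 3,5-difluorophenyl member, H3-O5 is less advanced than O3-O2. On the position along the path, the transition state is early in both members. Where the step ends: the reaction energy in electronic energy between the separate, relaxed molecules of the two sides at ωB97M-V/def2-TZVP//B3LYP-D3(BJ)/def2-SVP in the gas phase for the 3,5-difluorophenyl member, -53.5 kcal/mol, and that for the pentafluorophenyl member, -53.7 kcal/mol, are about the same. Last on the board stands a second pair of barriers: the barrier in electronic energy above the separated molecules at B3LYP-D3(BJ)/def2-SVP in the gas phase for the 3,5-difluorophenyl member, 8.2 kcal/mol, is higher than that for the pentafluorophenyl member, 6.9 kcal/mol.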